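How high is the barrier of the step `CCC/[C:2](C)=[S+:9]/[O-:8].c1cc([C:5]#[CH:4])co1>>CCC[C@:2]1(C)[S:9][O:8][CH:4]=[C:5]1c1ccoc1`, how long are its two forming bonds at the transition state, and where on the path does that transition state stand?

The forecaster thought that the substituents would decide how uneven the two forming bonds are. As drawn, from left to right, this step is a 1,3-dipolar cycloaddition of a sulfine (a thiocarbonyl oxide) to an alkyne. Partner A is `CCC/[C:2](C)=[S+:9]/[O-:8]`, which bears C2, O8 and S9, and partner B is `[CH:4]#[C:5]c1ccoc1`, which bears C4 and C5. Two bonds form, C2-C5 and O8-C4, and the five-membered ring of the product closes through C2, S9, O8, C4 and C5. As drawn, C2-S9 drops to a single bond and C5-C4 goes from a triple to a double bond. C2 carries a propyl and a methyl group, C4 is the terminal alkyne carbon with its hydrogen, and C5 bears the furan ring.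

The forecaster reasoned that the two alkyl groups on C2 would leave that end poorly set up to lead. The negatively charged oxygen was expected to be the more nucleophilic end of the dipole and to reach C4 with ease. The forecaster mistakenly argued that the furan ring should take up an electron deficiency developing at C5 if O8 advanced on C4, though nucleophilic attack at C4 would build up electron density at C5, not a deficiency. It concluded that the oxygen end should stand clearly ahead of the carbon end at the transition state. It assumed that a carbon-carbon bond should be intrinsically longer than a carbon-oxygen one, and that C2-C5 would be clearly the longer of the two distances. The forecaster judged that the stiff pi system of the alkyne would make it a reluctant partner. The forecaster thought that the dialkyl sulfine and the aryl group on the alkyne would pull the other way. From this balance it inferred a value for the barrier above the complex. It pictured a central transition state since bond making should be well on at the oxygen end and only beginning at the carbon end.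

Now to the calculation. The path runs in one stage. The optimised saddle point has C2-C5 measuring 2.42 Å at the transition state. The forecast of 2.38 Å for C2-C5 is 0.04 Å shorter than the calculated value and counts as a hit. The other new bond stands with O8-C4 measuring 1.94 Å. For this second distance, the forecast of 2.08 Å for O8-C4 is 0.14 Å longer than the calculated value and counts as a hit. For scale, the path ends with C2-C5 measuring 1.53 Å at the product end of the path and O8-C4 measuring 1.35 Å.

Distances alone leave open how far the electrons have moved. The charges are IAO charges and the bond orders are of Wiberg's kind, in the IAO basis, at B3LYP-D3(BJ)/def2-SVP. The forming bonds carry a C2-C5 bond order of 0.26 at the transition state and an O8-C4 bond order of 0.41. Within the two partners the calculation has a C2-S9 bond order of 1.32, a C5-C4 bond order of 2.40 and an S9-O8 bond order of 1.09. The carbon termini also carry charges: C2 starts from a charge of -0.18 e on C2 at the reactant end of the path and reaches a charge of -0.09 e on C2 at the transition state. At the alkyne end, C4 starts from a charge of -0.20 e on C4 at the reactant end of the path and reaches a charge of -0.09 e on C4 at the transition state. C2-C5 has made 26% of its change in bond order, and O8-C4 has made 37% of its change in bond order. On average the two forming bonds stand at 31% of their change in bond order. As to the position of the saddle point on the path, the blind forecast that the transition state would be central does not hold: this is an early transition state.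

The energies come next. The level is ωB97M-V/def2-TZVP//B3LYP-D3(BJ)/def2-SVP in the gas phase and the energies are given in electronic energy, unless something else is named; a barrier is counted from the complex of the two partners. Of the two frontier pairings, the gap from the HOMO of partner A to the LUMO of partner B at B3LYP-D3(BJ)/def2-SVP, 5.8 eV, is larger than the gap from the HOMO of partner B to the LUMO of partner A at B3LYP-D3(BJ)/def2-SVP, 4.7 eV. The cost of reaching the saddle point lies in the shapes of the partners: the electronic distortion energy of partner B at B3LYP-D3(BJ)/def2-SVP in the gas phase, 10.6 kcal/mol, is smaller than that of partner A, 16.5 kcal/mol. The 16.5 kcal/mol of electronic energy to distort partner A, the 10.6 kcal/mol of electronic energy to distort partner B and the electronic interaction energy of -13.2 kcal/mol between them add up to the barrier of 13.9 kcal/mol in electronic energy above the separated molecules at B3LYP-D3(BJ)/def2-SVP in the gas phase. Over the whole step the calculation has a reaction energy in electronic energy between the minima at the two ends of the path at ωB97M-V/def2-TZVP//B3LYP-D3(BJ)/def2-SVP in the gas phase that comes to -41.4 kcal/mol. The height asked for in the question is a barrier of 30.0 kcal/mol in electronic energy above the complex of the two partners at ωB97M-V/def2-TZVP//B3LYP-D3(BJ)/def2-SVP in the gas phase. The blind forecast of 19.0 kcal/mol for the barrier in electronic energy above the complex of the two partners at ωB97M-V/def2-TZVP//B3LYP-D3(BJ)/def2-SVP in the gas phase lies 11.0 kcal/mol under the calculated value.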